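`C/[C:9](N)=[C:6](/N)[N+:7]#[C:1][O-]`

The forecaster thought first of a ring closure, and it pictured C9 as the attacking carbon and C1 as the carbon under attack. Let me lay out what I can read for myself. The reactant is `C/C(N)=C(/N)[N+]#C[O-]`. With labels the step is `C/[C:9](N)=[C:6](/N)[N+:7]#[C:1][O-]>>C[C:9]1(N)[C:1](=O)[N:7]=[C:6]1N`. C9 carries a methyl group and an amino group. C6 carries the second amino group and is joined to N7. N7 is joined to C1, and C1 bears the oxygen. One bond is new: C9-C1 forms. The ring then counts four atoms: C9, C1, N7, C6. In the drawing C6-C9 drops to a single bond, C6-N7 rises to a double bond, N7-C1 drops from a triple to a single bond, and the bond from C1 to the oxygen rises to a double bond. The product is `CC1(N)C(=O)N=C1N`.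

Now the forecast. The forecaster reasoned that the two amino groups would push electron density onto C9, which is probably mistaken: the one on C6 does, but the one on C9 pushes it toward C6. It thought that C1 would be the electrophilic partner. The forecaster argued that this pairing should steady the charge separation on the way up and should bring the barrier down. Against that, the forecaster held that a four-membered ring would be costly and that the conjugation across the two amino groups would be given up. It reasoned that the product should therefore lie above the reactant or close to level with it. From that the forecaster inferred that the transition state should come late, with the new bond expected to be already fairly short. The forecaster weighed both sides and guessed a barrier, a forming distance and a position.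

I commit to geometry before energy. The calculation gives C9-C1 at 2.12 Å at the transition state. For reference, it gives C9-C1 at 1.58 Å at the product end of the path. How far has the bond come? A convention is needed here: by bond order is meant the Wiberg bond order in the IAO basis, by charge the IAO charge, at B3LYP-D3(BJ)/def2-SVP. The calculation puts C9-C1 with a bond order of 0.35 at the transition state, and C9-C1 has covered 37% of the way to its product bond order. Around the ring it finds N7-C1 with a bond order of 1.42, C6-C9 with a bond order of 1.20 and C6-N7 with a bond order of 1.21. Charges next. On the attacking carbon the calculation gives a charge of 0.11 e on C9 at the reactant end of the path and a charge of -0.03 e on C9 at the transition state. On its partner it gives a charge of 0.47 e on C1 at the reactant end of the path and a charge of 0.45 e on C1 at the transition state. On the course of the path, the path runs in one stage.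

Now I need energies. One more convention: energies are given in electronic energy at ωB97M-V/def2-TZVP//B3LYP-D3(BJ)/def2-SVP in the gas phase, unless something else is named, and a barrier is counted from the minimum at the reactant end of the path. The calculation gives a reaction energy of 4.4 kcal/mol in electronic energy between the minima at the two ends of the path at ωB97M-V/def2-TZVP//B3LYP-D3(BJ)/def2-SVP in the gas phase. For the climb it gives a barrier of 30.4 kcal/mol in electronic energy above the minimum at the reactant end of the path at ωB97M-V/def2-TZVP//B3LYP-D3(BJ)/def2-SVP in the gas phase.

Item by item, then. On the distance: the blind forecast of 2.05 Å for C9-C1 at the transition state came out 0.07 Å too short, which counts as a hit. On the position: the blind forecast that the transition state would be late does not hold: the transition state is early. On the height: the blind forecast of 28.0 kcal/mol for the barrier in electronic energy above the minimum at the reactant end of the path at ωB97M-V/def2-TZVP//B3LYP-D3(BJ)/def2-SVP in the gas phase came out 2.4 kcal/mol too low.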